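Take the step as drawn: `CO[C:3](=[CH2:1])[CH-:5][N+:8]#[C:9]c1ccncc1>>CO[C:3]1=[CH:5][N:8]=[C:9](c2ccncc2)[CH2:1]1`. One bond has to be made, C9-C1, and no bond is drawn as breaking. Around it the drawing shifts: C3-C1 drops to a single bond, C5-C3 rises to a double bond, and C9-N8 goes from triple to double. What do you see at the atoms themselves? In the reactant, C1 is a methylene end, C3 bears the methoxy group, C5 carries the formal negative charge, N8 carries the formal positive charge, and C9 bears the pyridine ring. The chain C1, C3, C5, N8, C9 holds five atoms, so joining its two ends closes a five-membered ring, and the product is drawn with no formal charges.

As drawn, from left to right, this step is a 1,5-electrocyclisation of a C-vinyl nitrile ylide.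

The saddle point and the minima on both sides were optimised at B3LYP-D3(BJ)/def2-SVP, and every other level you meet today is a single point on those geometries. How high is the barrier to closing C9-C1, how much energy does the step release, and how far do these numbers differ from level to level? To begin, here the level is B3LYP-D3(BJ)/def2-SVP in the gas phase, energies are told in electronic energy and a barrier is measured from the reactant at its lowest located minimum, save where something else is named. Closing C9-C1 meets a 12.3 kcal/mol barrier in electronic energy above the reactant at its lowest located minimum at B3LYP-D3(BJ)/def2-SVP in the gas phase. The step as a whole comes with a reaction energy of -43.7 kcal/mol in electronic energy between the reactant and the product, each at its lowest located minimum at B3LYP-D3(BJ)/def2-SVP in the gas phase.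

Now remove the dispersion term: what remains? You then have a 14.1 kcal/mol barrier in electronic energy above the reactant at its lowest located minimum at B3LYP/def2-SVP//B3LYP-D3(BJ)/def2-SVP in the gas phase. For the whole step, the calculation finds a reaction energy of -42.1 kcal/mol in electronic energy between the reactant and the product, each at its lowest located minimum at B3LYP/def2-SVP//B3LYP-D3(BJ)/def2-SVP in the gas phase. And what does the term itself do? At B3LYP-D3(BJ)/def2-SVP, in electronic energy, the D3(BJ) dispersion term lowers the barrier, counted from the reactant at its lowest located minimum, by 1.8 kcal/mol.

Next, keep the functional with its dispersion term and change only the basis set. This gives a 12.1 kcal/mol barrier in electronic energy above the reactant at its lowest located minimum at B3LYP-D3(BJ)/def2-TZVP//B3LYP-D3(BJ)/def2-SVP in the gas phase. The whole step now carries a reaction energy of -41.6 kcal/mol in electronic energy between the reactant and the product, each at its lowest located minimum at B3LYP-D3(BJ)/def2-TZVP//B3LYP-D3(BJ)/def2-SVP in the gas phase. How does that barrier stand against the one at the geometry's own level? From B3LYP-D3(BJ)/def2-SVP to B3LYP-D3(BJ)/def2-TZVP//B3LYP-D3(BJ)/def2-SVP the barrier, counted from the reactant at its lowest located minimum, moves by 0.2 kcal/mol: the two values count as about the same; both barriers are in electronic energy in the gas phase.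

Last comes a level that differs in both functional and basis set. Here you find a 12.2 kcal/mol barrier in electronic energy above the reactant at its lowest located minimum at M06-2X/6-31G(d)//B3LYP-D3(BJ)/def2-SVP in the gas phase. The whole step comes out with a reaction energy of -51.3 kcal/mol in electronic energy between the reactant and the product, each at its lowest located minimum at M06-2X/6-31G(d)//B3LYP-D3(BJ)/def2-SVP in the gas phase. And against the geometry's own level? From B3LYP-D3(BJ)/def2-SVP to M06-2X/6-31G(d)//B3LYP-D3(BJ)/def2-SVP the barrier, counted from the reactant at its lowest located minimum, moves by 0.1 kcal/mol: the two values count as about the same; both barriers are in electronic energy in the gas phase. Outside that comparison, for steps of this kind the more reliable ωB97M-V/def2-TZVP puts the reaction energy about 10 kcal/mol lower than B3LYP-D3(BJ)/def2-TZVP does, which would make it about -52 kcal/mol for this step.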